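`Cl[C:4]#[N+:6][O-:1].CC/[CH:9]=[CH:2]\C>>CC[C@@H:9]1[O:1][N:6]=[C:4](Cl)[C@@H:2]1C`

`Cl[C:4]#[N+:6][O-:1].CO/[CH:9]=[CH:2]\C>>CO[C@@H:9]1[O:1][N:6]=[C:4](Cl)[C@@H:2]1C`

The pair shown is made of two reactions of a single class: from left to right as drawn, a 1,3-dipolar cycloaddition of a nitrile oxide to an alkene each time.

One group separates the two reactions: the ethyl member carries an ethyl group on C9 where the methoxy member carries a methoxy group. The left-hand side of each reaction holds two molecules: the nitrile oxide, with chlorine on C4 and the atoms C4, N6 and O1 in a row, and the alkene, with its double bond between C2 and C9 and a methyl group on C2. The right-hand side holds one molecule, built on a ring of five atoms: C9, O1, N6, C4 and C2. In both members the right-hand side has two new bonds, C4-C2 and O1-C9, and no bond is gone. C4-N6 is drawn triple on the left-hand side and double on the right-hand side. C2-C9 drops to a single bond. The formal charges on N6 and O1 stand on the left-hand side alone. The changed group sits directly on C9 on both sides, an atom whose bonds change: an alkene carbon on the left-hand side, a ring carbon bonded to O1 on the right-hand side.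

Lower means further towards the negative; at 1.0 kcal/mol or less apart, two reaction energies are too close to call; what is compared throughout is the electronic reaction energy in the gas phase; either member's reaction energy is a difference between the separate, relaxed molecules of the two sides: right-hand side less left-hand side; structures are not part of the comparison: reactants and products are those optimised at B3LYP-D3(BJ)/def2-SVP for both levels.

At B3LYP/def2-SVP the ethyl member shows a reaction energy of -48.8 kcal/mol, the methoxy member one of -52.7 kcal/mol: the methoxy member is lower in reaction energy by 3.9 kcal/mol.

For the reaction energy at B3LYP-D3(BJ)/def2-SVP the calculation returns -55.6 kcal/mol for the ethyl member and -59.1 kcal/mol for the methoxy member: a difference of 3.5 kcal/mol, and the methoxy member lies lower.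

The methoxy member's reaction energy less the ethyl member's equals the energy of an exchange on paper, in which the methoxy member's reaction runs forwards and the ethyl member's backwards.

Between B3LYP/def2-SVP and B3LYP-D3(BJ)/def2-SVP the shifts in reaction energy are -6.8 kcal/mol for the ethyl member, -6.4 kcal/mol for the methoxy member; that takes the difference from -3.9 kcal/mol to -3.5 kcal/mol: a change of 0.4 kcal/mol.

In this class, where 865 pairs of 961 reactions are counted, by size, reaction energies shift by 7.4 kcal/mol in the median and differences change by 0.6 kcal/mol; eight in ten differences change by no more than 1.3 kcal/mol; a lower member can be named at B3LYP/def2-SVP in 597 pairs: at B3LYP-D3(BJ)/def2-SVP the same member is lower in 528, the other in 8, and the call is too close in 61; this pair is part of that count.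

For one more pair from the class, the difference at B3LYP-D3(BJ)/def2-SVP can be put equal to the one at B3LYP/def2-SVP, a rule that is off by 1.3 kcal/mol or less eight times out of ten; of the 597 ranked pairs the ranking survives in 528; the 0.6 kcal/mol of a difference compares with 7.4 kcal/mol for a reaction energy on its own: at least double; whether either level is right in itself, these counts do not say.

For this pair the rule is off by 0.4 kcal/mol, a miss within the 1.3 kcal/mol that covers eight pairs in ten; the methoxy member stays the lower member, at B3LYP/def2-SVP and at B3LYP-D3(BJ)/def2-SVP.

How often such an estimate holds was counted on some computed cases of the class; for further cases it may hold less often.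

B3LYP-D3(BJ)/def2-SVP puts the reaction energies too high: on the same geometries ωB97M-V/def2-TZVP gives -62.9 kcal/mol for the ethyl member and -66.7 kcal/mol for the methoxy member.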